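I take the forecaster's seat and look at what it saw: `C[C:9](C)=[CH2:6].N[C:3](=[CH2:1])[CH3:4]>>C[C:9](C)([CH2:1][C:3](N)=[CH2:4])[CH3:6]`. The forecaster thought at once of a thermal ene reaction. Partner A is `[CH2:1]=[C:3]([CH3:4])N`, which bears C1, C3, C4 and H4, and partner B is `[CH2:6]=[C:9](C)C`, which bears C6 and C9.

I read the drawing slowly. Partner A has an amino group on C3, a double bond from C3 to C1, and a methyl carbon C4 that carries H4. Partner B has a double bond from C9 to C6, and C9 bears two methyl groups. Two bonds form: C9-C1 and C6-H4. One bond breaks: C4-H4. C3-C4 rises to a double bond. C1-C3 drops to a single bond, and C9-C6 drops to a single bond. The reacting atoms C1, C3, C4, H4, C6 and C9 make a ring of six atoms. That is all the drawing gives me.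

The forecaster reasoned that C1 should be the attacking end, pushed by the amino group on C3. It pictured the breaking C4-H4 stretched, with H4 still closer to C4. It expected C9-C1 to be committed yet unfinished. The forecaster concluded that the transition state should lie in the middle of the path, with H4 in transit and C9-C1 partly formed.

Next the forecaster thought about the barrier. It reasoned that nothing would activate partner B, with no electron-withdrawing group to reward a transfer of charge. It expected a further cost from pyramidalizing C9. It thought the push of the amino group would lower the barrier relative to a purely hydrocarbon case. The forecaster concluded that the barrier should stand above the values of activated partners.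

Now I leave the seat and go to the calculation. I want the energies on one footing. Barriers are counted from the complex of the two partners; unless something else is named they are given in electronic energy, in the gas phase, at ωB97M-V/def2-TZVP//B3LYP-D3(BJ)/def2-SVP.

What do the frontier orbitals offer? Partner A has the HOMO of partner A at -5.5 eV at B3LYP-D3(BJ)/def2-SVP and the LUMO of partner A at 1.0 eV at B3LYP-D3(BJ)/def2-SVP. Partner B has the HOMO of partner B at -6.7 eV at B3LYP-D3(BJ)/def2-SVP and the LUMO of partner B at 0.5 eV at B3LYP-D3(BJ)/def2-SVP. The gap from the HOMO of partner A to the LUMO of partner B at B3LYP-D3(BJ)/def2-SVP, 6.0 eV, is smaller than the gap from the HOMO of partner B to the LUMO of partner A at B3LYP-D3(BJ)/def2-SVP, 7.8 eV.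

What does it take to bend the two partners into shape and bring them into contact? The 32.1 kcal/mol of electronic energy to distort partner A, the 21.2 kcal/mol of electronic energy to distort partner B and the electronic interaction energy of -23.3 kcal/mol between them add up to the barrier of 30.0 kcal/mol in electronic energy above the separated molecules at B3LYP-D3(BJ)/def2-SVP in the gas phase. The step needs a 43.1 kcal/mol barrier in electronic energy above the complex of the two partners at ωB97M-V/def2-TZVP//B3LYP-D3(BJ)/def2-SVP in the gas phase. The blind forecast of 32.0 kcal/mol for the barrier in electronic energy above the complex of the two partners at ωB97M-V/def2-TZVP//B3LYP-D3(BJ)/def2-SVP in the gas phase was 11.1 kcal/mol too low. To finish the energies, the calculation reports a reaction energy in electronic energy between the minima at the two ends of the path at ωB97M-V/def2-TZVP//B3LYP-D3(BJ)/def2-SVP in the gas phase that comes to -17.8 kcal/mol.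

Now the atoms. I begin with the new carbon-carbon bond. For C9-C1 I write down C9-C1 at 1.56 Å at the product end of the path and C9-C1 at 2.12 Å at the transition state. The forecast of 2.15 Å for C9-C1 was 0.03 Å too long, which counts as a hit.

Next comes the hydrogen on its old carbon. The breaking bond C4-H4 goes from C4-H4 at 1.10 Å at the reactant end of the path to C4-H4 at 1.34 Å at the transition state. The forecast of 1.30 Å for C4-H4 was 0.04 Å too short, which counts as a hit.

C6 receives the hydrogen. Its bond shows C6-H4 at 1.48 Å and C6-H4 at 1.10 Å at the product end of the path.

Lengths are one measure, and I want a second one. The bond orders are of Wiberg's kind, in the IAO basis and the charges are IAO charges, at B3LYP-D3(BJ)/def2-SVP. I note a C9-C1 bond order of 0.46 at the transition state, a C4-H4 bond order of 0.52 and a C6-H4 bond order of 0.40. The carbon-carbon bonds that shift show a C3-C4 bond order of 1.27, a C1-C3 bond order of 1.38 and a C9-C6 bond order of 1.36.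

I check the charge on each partner. Partner A has given up 0.12 e of charge at the transition state, and partner B has taken up 0.12 e of charge at the transition state.

How far along is each bond? C9-C1 has covered 47% of the way to its product bond order at the transition state. C4-H4 has covered 45% of the way to its product bond order, and C6-H4 has covered 42% of the way to its product bond order. On average the three forming and breaking bonds stand at 45% of their change in bond order. The blind forecast that the transition state would be central holds: this is a central transition state.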